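Five atoms make up the ring in which the bonds change at the saddle point, and you can find all of them in the reaction as drawn: `C[C:7]#[N+:1][O-:5].O=C1C=CC(=O)[CH:8]=[C:2]1Br>>C[C:7]1=[N:1][O:5][C@@H:8]2C(=O)C=CC(=O)[C@:2]12Br`. Which five? Take C7, N1 and O5 from the nitrile oxide, where they form a chain, and C2 and C8 from the bromoquinone, where they share a double bond. Now read the left side with care. C7 carries a methyl group and a triple bond to N1. N1 has a formal positive charge, and O5, the other end of the chain, has a formal negative charge. In the six-membered ring of the bromoquinone, C2 bears the bromine and C8 bears a hydrogen, and each of the two is bonded to a carbonyl carbon.

What has to happen to reach the right side? Two bonds form, and the product names them: C7-C2 and O5-C8. Notice which end goes where. C7, the carbon end of the chain, bonds to the carbon with the bromine, and O5, the oxygen end, bonds to the carbon with the hydrogen. Both new bonds form in the same step, and a new ring closes through C7, N1, O5, C8 and C2.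

What becomes of the bonds already there? C7-N1 goes from a triple to a double bond, and C2-C8 drops to a single bond. The formal charges on N1 and O5 are gone in the product. C2 now has four neighbours: the bromine, C8, C7 and its carbonyl carbon. C8 has four as well: its hydrogen, C2, O5 and its carbonyl carbon. What stays untouched? The two carbonyl groups, the methyl group and the other carbon-carbon double bond of the six-membered ring pass through the step as drawn.

You have the structures, then, and one saddle point joining them. How high is it?

Energies are electronic, at B3LYP-D3(BJ)/def2-SVP; the barrier is counted from the complex of the two partners; each number in a solvent rests on single points at the gas-phase geometries and is set against the gas phase; 0.5 kcal/mol or less counts as about the same. For this saddle point the calculation arrives at a barrier of 16.7 kcal/mol in the gas phase. With the conductor-like model, acetonitrile raises the barrier by 0.2 kcal/mol; toluene raises it by 0.1 kcal/mol: both count as about the same as in the gas phase. With SMD, acetonitrile raises the barrier by 0.5 kcal/mol; toluene raises it by 0.8 kcal/mol: the first counts as about the same as in the gas phase. The two continuum models part most for toluene: SMD gives a barrier 0.7 kcal/mol higher than the conductor-like model. By charge is meant the IAO charge. The labelled atoms are C7, N1 and O5 of the nitrile oxide and C2 and C8 of the bromoquinone as drawn: C7-C2 and O5-C8 are the new bonds, C7-N1 goes from a triple to a double bond, C2-C8 drops to a single bond, and N1-O5 is drawn single on both sides. At the transition state the labelled atoms bear 0.13 e less charge, signs aside, than at the reactant end of the path. Of every 100 steps computed alike whose labelled atoms bear over 0.10 e less charge, signs aside, at the transition state, acetonitrile in the conductor-like model lowers the barrier in 30, leaves it about the same in 35 and raises it in 35: this step is one of the 35 with about the same barrier; in SMD acetonitrile leaves this step's barrier about the same.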